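A: The drawn step, `c1ccc(Oc2ccc[c:9]([N:5]=[N+:2]=[N-:8])[n:4]2)cc1>>c1ccc(Oc2ccc[c:9]3[n:5][n:2][n:8][n:4]23)cc1`, has an azide chain on C9, running N5, N2, N8. C9 is bonded to the ring nitrogen N4. The chain carries a formal plus on N2 and a formal minus on N8.

B: And the phenoxy group?

A: It stands on the carbon at the other side of N4, so both ring neighbours of N4 carry a substituent.

B: Which bond is new?

A: N4-N8 forms. As drawn, no bond breaks. The drawn product has a five-membered ring fused to the six-membered ring. As drawn, from left to right, this step is an azide-tetrazole ring closure.

B: Looking at the structures alone, what would one anticipate for the climb?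

A: The forecaster pictured the azide bending and N8 swinging toward N4. The forecaster reasoned that the barrier would pay for bending the azide and for N4 giving up part of its lone pair. The forecaster thought the phenoxy oxygen should raise the electron density at N4 and should lower the barrier somewhat.

B: And the closed form?

A: The forecaster expected the new bond and the new ring to carry the step downhill. The forecaster thought the phenoxy oxygen should support the positive character at the bridgehead N4. The forecaster reasoned that the closed form would be more polar and that the gas phase would pay nothing for that polarity. The forecaster concluded that the closure should still run downhill.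

B: How high is the climb?

A: Unless something else is named, an energy here is an electronic energy at ωB97M-V/def2-TZVP on geometries from B3LYP-D3(BJ)/def2-SVP in the gas phase, and a barrier is counted from the reactant at its lowest located minimum. The calculation gives a barrier in electronic energy above the reactant at its lowest located minimum at ωB97M-V/def2-TZVP//B3LYP-D3(BJ)/def2-SVP in the gas phase that comes to 22.3 kcal/mol. The blind forecast of 20.0 kcal/mol for the barrier in electronic energy above the reactant at its lowest located minimum at ωB97M-V/def2-TZVP//B3LYP-D3(BJ)/def2-SVP in the gas phase lies 2.3 kcal/mol under the calculated value.

B: What do other levels give on the same structures?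

A: Keeping the structures of the saddle point and of the minima on both sides as B3LYP-D3(BJ)/def2-SVP gave them, the barrier in electronic energy above the reactant at its lowest located minimum in the gas phase is 23.7 kcal/mol at B3LYP-D3(BJ)/def2-SVP, 24.4 kcal/mol at M06-2X/6-311+G(d,p), 23.0 kcal/mol at M06-2X/6-31G(d), 25.7 kcal/mol at M06-2X/def2-TZVP and 22.3 kcal/mol at ωB97M-V/def2-TZVP.

B: And measured against the level of the geometries?

A: In electronic energy in the gas phase, the change from B3LYP-D3(BJ)/def2-SVP to M06-2X/6-31G(d)//B3LYP-D3(BJ)/def2-SVP moves the barrier, counted from the reactant at its lowest located minimum, by 0.7 kcal/mol, which counts as about the same. Next, in electronic energy in the gas phase, the change from B3LYP-D3(BJ)/def2-SVP to M06-2X/6-311+G(d,p)//B3LYP-D3(BJ)/def2-SVP moves the barrier, counted from the reactant at its lowest located minimum, by 0.7 kcal/mol, which counts as about the same. Then, in electronic energy in the gas phase, the change from B3LYP-D3(BJ)/def2-SVP to M06-2X/def2-TZVP//B3LYP-D3(BJ)/def2-SVP raises the barrier, counted from the reactant at its lowest located minimum, by 2.0 kcal/mol.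

B: Where does the step lead?

A: The path ends with a reaction energy of 8.5 kcal/mol in electronic energy between the minima at the two ends of the path at B3LYP-D3(BJ)/def2-SVP in the gas phase. The closure also has a reaction energy of 2.8 kcal/mol in electronic energy between the minima at the two ends of the path at ωB97M-V/def2-TZVP//B3LYP-D3(BJ)/def2-SVP in the gas phase. The calculation finds a reaction energy of 2.3 kcal/mol in electronic energy between the separate, relaxed molecules of the two sides at ωB97M-V/def2-TZVP//B3LYP-D3(BJ)/def2-SVP in the gas phase. The blind forecast of -4.0 kcal/mol for the reaction energy in electronic energy between the separate, relaxed molecules of the two sides at ωB97M-V/def2-TZVP//B3LYP-D3(BJ)/def2-SVP in the gas phase lies 6.3 kcal/mol under the calculated value.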